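The step is drawn here: `c1ccc2c(c1)CC[C@@H](c1ccncc1)[C:2]2=[O:4].[FeH2:8]<-1<-2(<-[NH:1](CC[P:3]2(C)C)CC[P:9]1(C)C)<-[C-]#[O+]>>[FeH+:8]<-1<-2(<-[P:9](C)(C)CC[NH:1]2CC[P:3]1(C)C)<-[C-]#[O+].c1ccc2c(c1)CC[C@@H](c1ccncc1)[C@H:2]2[O-:4]`. The benzene ring of the ketone is fused to a saturated ring that holds the carbonyl carbon C2, double-bonded to O4, and the ring carbon beside C2 carries a pyridyl group. In the other partner the walk passes N1, which bears H1, and ends at Fe8, bound to N1, P3, P9 and the hydrides H8a and H8b. In the starting complex Fe8 carries carbon monoxide and an amine pincer with two dimethylphosphino arms. By the drawing, C2-H8b forms, and Fe8-H8b breaks. The step is a hydride transfer from iron to a carbonyl carbon, which gives an ion pair. The two drawn molecules form a single complex at the start. A neural network potential named OrbMol v2 gave both energies and geometries. All three points were computed with paired spins, as a singlet.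

The forecaster saw the structures, the type of step, the method and a remark on the start, and no number. The forecaster took H8b, set opposite the second hydride H8a, to be weakly held and strongly hydridic, and counted the basic arms as a further push from an electron-rich iron. Carbon monoxide, it judged, tempered the metal only modestly and helped it bear the loss of the hydride. It reasoned that H1 hydrogen bonded to O4 as C2 came under attack, steadying the growing negative charge and keeping the ion pair together. The forecaster weighed the pyridyl group beside C2 as some steric cost, offset by an electron-poor ring that activated C2 a little and steadied the alkoxide. Charge separation in the gas phase carried a penalty, yet the forecaster held that the tight pair, with an open site on the cationic iron and a strong hydrogen bond, recovered much of it, and it settled on a modest barrier and a moderately uphill product. It reasoned that a mildly endothermic step placed the saddle somewhat past the midpoint, though still not late, with the bond from Fe8 to H8b well stretched and the new bond from H8b to C2 unfinished.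

The calculated path comes next. OrbMol v2 was fitted to ωB97M-V/def2-TZVPD; a small network taught at this level on like steps corrected its electronic energies. Zero-point energy is missing from the electronic energies, while a hydrogen moves in this step. The measure is gas-phase electronic energy, from the starting minimum. The path passes through a saddle point 6.4 kcal/mol above the start. A single arrangement and conformer of the partners was followed, and a lower one may exist. Counted from the start, the final form is 2.5 kcal/mol higher. The profile also holds an activation barrier of 3.9 kcal/mol for the way back. On the barrier the forecaster gave 11.0 kcal/mol, which is 4.6 kcal/mol too high. The guess for end minus start, 5.0 kcal/mol, ended up 2.5 kcal/mol too high.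

At the transition state C2-H8b stands at 1.62 Å. For C2-H8b in the transition structure the forecast came to 1.55 Å, 0.07 Å too short. Fe8-H8b is 1.65 Å at the saddle. The guess of 1.72 Å for Fe8-H8b at the saddle proved 0.07 Å too long. O4···H1 comes to 1.73 Å at the saddle point, and N1-H1 is 1.03 Å at the saddle. O4-C2 comes to 1.25 Å in the transition state. At the transition state Fe8-N1 stands at 2.07 Å, and Fe8-H8a is 1.54 Å in the transition state. At the transition state Fe8-P9 measures 2.19 Å, and at the transition state Fe8-P3 comes to 2.19 Å. No bond lengths are given for the start and the end, as too few were checked. At the end H1 is still on N1 and holds O4, and the two ions lie together as a pair. At the end H8b still bridges to Fe8, though no bond is drawn. Only this one step of the cycle was calculated.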